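`O=[c:5]1[o:9][n:8][c:1](-[c:6]2ccc(-c3c(F)c(F)c(F)c(F)c3F)cc2)[o:7]1`

Notes to self: one saddle point, several barriers. Start with the left-hand molecule. It holds a five-membered ring of two carbons, two oxygens and one nitrogen. C5 carries an oxygen outside the ring and sits between O7 and O9. N8 is bonded to O9 on one side and to C1 on the other. C1 is also bonded to O7, and it carries an aryl group through C6. That benzene ring has a pentafluorophenyl group on the carbon opposite C6.

The step as drawn: `O=[c:5]1[o:9][n:8][c:1](-[c:6]2ccc(-c3c(F)c(F)c(F)c(F)c3F)cc2)[o:7]1>>O=[C:5]=[O:9].Fc1c(F)c(F)c(-c2cc[c:6]([N:8]=[C:1]=[O:7])cc2)c(F)c1F`.

The step drawn here, read from left to right, is a loss of carbon dioxide from a dioxazolone to an isocyanate (the Lossen type).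

Now compare the two sides. C6-N8 forms. C6-C1 breaks. N8-O9 breaks. C5-O7 breaks. C1-O7 rises to a double bond. O9-C5 rises to a double bond. So the aryl group moves from C1 to N8, O9 leaves with C5, and O7 stays on C1.

Some things are open. How high is the barrier of this one saddle point? From which starting point is it counted? What do other levels make of the same geometries? Where does a continuum medium put it?

For the energies: the level is ωB97M-V/def2-TZVP//B3LYP-D3(BJ)/def2-SVP in the gas phase and the energies are given in electronic energy, unless something else is named; a barrier is counted from the reactant at its lowest located minimum. For this step the calculation finds a barrier in electronic energy above the reactant at its lowest located minimum at ωB97M-V/def2-TZVP//B3LYP-D3(BJ)/def2-SVP in the gas phase that comes to 45.1 kcal/mol.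

Next, the starting point. Only one molecule stands on the left of the arrow. A second count runs from the path itself, and it has a barrier in electronic energy above the minimum at the reactant end of the path at ωB97M-V/def2-TZVP//B3LYP-D3(BJ)/def2-SVP in the gas phase that comes to 45.1 kcal/mol.

Now the levels. What happens to the barrier when the geometries stay put? With the saddle point and the minima on both sides kept as optimised at B3LYP-D3(BJ)/def2-SVP, the barrier in electronic energy above the reactant at its lowest located minimum in the gas phase comes to 42.4 kcal/mol at B3LYP-D3(BJ)/def2-SVP, 47.3 kcal/mol at M06-2X/6-311+G(d,p), 52.9 kcal/mol at M06-2X/6-31G(d), 47.3 kcal/mol at PBE0-D3(BJ)/def2-TZVP and 45.1 kcal/mol at ωB97M-V/def2-TZVP.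

Now each shift on its own. Going from B3LYP-D3(BJ)/def2-SVP to M06-2X/6-311+G(d,p)//B3LYP-D3(BJ)/def2-SVP, in electronic energy in the gas phase, raises the barrier, counted from the reactant at its lowest located minimum, by 4.9 kcal/mol. Then, going from B3LYP-D3(BJ)/def2-SVP to M06-2X/6-31G(d)//B3LYP-D3(BJ)/def2-SVP, in electronic energy in the gas phase, raises the barrier, counted from the reactant at its lowest located minimum, by 10.4 kcal/mol. For the remaining hybrid, going from B3LYP-D3(BJ)/def2-SVP to PBE0-D3(BJ)/def2-TZVP//B3LYP-D3(BJ)/def2-SVP, in electronic energy in the gas phase, raises the barrier, counted from the reactant at its lowest located minimum, by 4.9 kcal/mol.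

Last, the continuum media. Going from the gas phase to a conductor-like polarizable continuum model of acetonitrile at B3LYP-D3(BJ)/def2-SVP, in electronic energy, moves the barrier, counted from the reactant at its lowest located minimum, by 0.5 kcal/mol, which counts as about the same. With the other acetonitrile model, going from the gas phase to the SMD (solvation model based on density) continuum model of acetonitrile at B3LYP-D3(BJ)/def2-SVP, in electronic energy, moves the barrier, counted from the reactant at its lowest located minimum, by 0.6 kcal/mol, which counts as about the same. Then, going from the gas phase to a conductor-like polarizable continuum model of toluene at B3LYP-D3(BJ)/def2-SVP, in electronic energy, moves the barrier, counted from the reactant at its lowest located minimum, by 0.3 kcal/mol, which counts as about the same. And for the other toluene model, going from the gas phase to the SMD (solvation model based on density) continuum model of toluene at B3LYP-D3(BJ)/def2-SVP, in electronic energy, moves the barrier, counted from the reactant at its lowest located minimum, by 0.2 kcal/mol, which counts as about the same.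

Where does the step lead?

The step has a reaction energy in electronic energy between the minima at the two ends of the path at ωB97M-V/def2-TZVP//B3LYP-D3(BJ)/def2-SVP in the gas phase that comes to -41.5 kcal/mol.

The path shows a reaction energy in electronic energy between the minima at the two ends of the path at B3LYP-D3(BJ)/def2-SVP in the gas phase that comes to -46.5 kcal/mol.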